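In the step `COc1cccc([C@H:2]([CH2:9][CH:8]=[CH2:3])[CH:1]=[CH2:4])c1>>COc1cccc(/[CH:2]=[CH:1]/[CH2:4][CH2:3][CH:8]=[CH2:9])c1`, the tertiary carbon C2 carries the methoxyphenyl ring, the vinyl group through C1 and the allyl group through its methylene C9. The methoxy group stands meta to C2 on the ring. C3 and C4 are the terminal alkene carbons of the allyl and vinyl groups. The drawn product requires that C3-C4 forms and C9-C2 breaks. C1-C4 and C3-C8 drop to single bonds, while C2-C1 and C8-C9 rise to double bonds. The product carries the ring on a trans double bond at C2, and a terminal alkene remains at the other end of the chain. The step drawn here, read from left to right, is a Cope rearrangement. At the saddle point the six reacting atoms lie in a chair.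

The forecaster reasoned that the aryl ring on C2 should stabilise the transition state, since the allylic fragment over C2, C1 and C4 would be benzylic at C2. That should put the barrier somewhat below that of the unsubstituted diene. The forecaster argued that conjugation with the ring and the added substitution of the new double bond should favour the product. It concluded that the step should run downhill.

For the height of this climb, what follows is electronic energy at ωB97M-V/def2-TZVP on geometries from B3LYP-D3(BJ)/def2-SVP in the gas phase, with each barrier counted from the reactant at its lowest located minimum, wherever nothing else is named. The calculation finds a 35.6 kcal/mol barrier in electronic energy above the reactant at its lowest located minimum at ωB97M-V/def2-TZVP//B3LYP-D3(BJ)/def2-SVP in the gas phase. The blind forecast of 30.0 kcal/mol for the barrier in electronic energy above the reactant at its lowest located minimum at ωB97M-V/def2-TZVP//B3LYP-D3(BJ)/def2-SVP in the gas phase turned out 5.6 kcal/mol too low. A second starting point yields a 34.9 kcal/mol barrier in electronic energy above the minimum at the reactant end of the path at ωB97M-V/def2-TZVP//B3LYP-D3(BJ)/def2-SVP in the gas phase.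

The same geometries serve for other levels: with the saddle point and the minima on both sides kept as optimised at B3LYP-D3(BJ)/def2-SVP, the barrier in electronic energy above the reactant at its lowest located minimum in the gas phase comes to 28.1 kcal/mol at B3LYP-D3(BJ)/def2-SVP, 28.2 kcal/mol at B3LYP-D3(BJ)/def2-TZVP, 32.1 kcal/mol at M06-2X/6-31G(d), 32.7 kcal/mol at M06-2X/def2-TZVP and 35.6 kcal/mol at ωB97M-V/def2-TZVP. Set against the geometry's own level, in electronic energy in the gas phase, the change from B3LYP-D3(BJ)/def2-SVP to B3LYP-D3(BJ)/def2-TZVP//B3LYP-D3(BJ)/def2-SVP moves the barrier, counted from the reactant at its lowest located minimum, by 0.1 kcal/mol: the two values count as about the same. The next comparison shares that reference: in electronic energy in the gas phase, the change from B3LYP-D3(BJ)/def2-SVP to M06-2X/6-31G(d)//B3LYP-D3(BJ)/def2-SVP raises the barrier, counted from the reactant at its lowest located minimum, by 4.0 kcal/mol. A third pairing starts from the same structures: in electronic energy in the gas phase, the change from B3LYP-D3(BJ)/def2-SVP to M06-2X/def2-TZVP//B3LYP-D3(BJ)/def2-SVP raises the barrier, counted from the reactant at its lowest located minimum, by 4.6 kcal/mol.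

Where the step leads is the last question: the blind forecast of -7.0 kcal/mol for the reaction energy in electronic energy between the reactant and the product, each at its lowest located minimum at ωB97M-V/def2-TZVP//B3LYP-D3(BJ)/def2-SVP in the gas phase turned out 3.9 kcal/mol too low. The step has a reaction energy that comes to -3.1 kcal/mol in electronic energy between the reactant and the product, each at its lowest located minimum at ωB97M-V/def2-TZVP//B3LYP-D3(BJ)/def2-SVP in the gas phase. The path yields a reaction energy that comes to -3.5 kcal/mol in electronic energy between the minima at the two ends of the path at ωB97M-V/def2-TZVP//B3LYP-D3(BJ)/def2-SVP in the gas phase. The path also shows a reaction energy that comes to -5.8 kcal/mol in electronic energy between the minima at the two ends of the path at B3LYP-D3(BJ)/def2-SVP in the gas phase.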